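`C[C:9]1(C)[O:5][CH:7]=[C:8]1F`

Which bonds have to be made and broken among O5, C7, C8 and C9 when you read `C[C:9]1(C)[O:5][CH:7]=[C:8]1F>>C[C:9](C)=[C:8](F)[CH:7]=[O:5]`? The step drawn here, read from left to right, is a four-electron ring opening of a 2H-oxete. What do you have on the left? A four-membered ring of one oxygen and three carbons, with a carbon-carbon double bond in it. And on the right? An open chain: an aldehyde whose carbonyl carbon is attached to a carbon-carbon double bond. Now read the two drawings, atom pair by atom pair. O5-C9 breaks, and that is the one bond gone. Is any pair of atoms newly joined? None is: the other bonds among these four atoms stand on both sides, and what differs is their drawn order. O5-C7 rises to a double bond, the carbonyl group of the aldehyde. C8-C9 rises to a double bond. C7-C8 drops to a single bond. And what sits on these atoms? C9 carries two methyl groups, C8 a fluorine, C7 a hydrogen.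

Throughout this class one molecule becomes another; geometries, harmonic frequencies and energies are all computed at B3LYP-D3(BJ)/def2-SVP in the gas phase; both reaction energies are differences between the reactant and the product, each at its lowest located minimum, product side less reactant side. The correction of this step is -0.8 kcal/mol: its reaction energy is -32.5 kcal/mol in electronic energy and -33.3 kcal/mol with zero-point energy. Zero-point energy is what vibrations hold even at absolute zero; no molecule is gained or lost here, so the correction reflects stiffer or softer vibrations, not more or fewer of them. Across all classes, over 14,077 computed steps in which one molecule becomes another (none larger than 26 non-hydrogen atoms), the middle one of the corrections is 0.0 kcal/mol; four in five stay between -0.9 kcal/mol and +1.8 kcal/mol; without a class to go by, the estimate is the electronic reaction energy itself, give or take 1.8 kcal/mol. For the 319 steps counted in this class alone the correction has a median of -0.5 kcal/mol and spans -0.9 kcal/mol to -0.2 kcal/mol in four cases of five; this step lies inside that range. Knowing the class sharpens the estimate: take 0.5 kcal/mol off the electronic reaction energy of a further step to reach the one with zero-point energy, margin 0.4 kcal/mol, as far as that range reaches from the median; such a margin covers the correction alone and says nothing of how accurate either reaction energy is. Here the rule by the count of molecules leaves -32.5 kcal/mol as it stands, and the calculation gives -33.3 kcal/mol: a gap of 0.8 kcal/mol, inside that rule's margin of 1.8 kcal/mol. The class's rule, worked likewise: -32.5 kcal/mol less 0.5 kcal/mol gives -33.0 kcal/mol, 0.3 kcal/mol from the computed -33.3 kcal/mol, inside the class's margin of 0.4 kcal/mol; on this step the class's rule is the closer of the two.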